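`[CH:6]#[N+:3][S-:9].C[C:7](C)=[CH:2]c1ncco1`

Both reactions start from the same three-atom partner, `[CH:6]#[N+:3][S-:9]`, with C6 at one end, N3 in the middle and S9 at the other end. Both offer it a carbon-carbon double bond between C7 and C2, and in both C7 carries two methyl groups. The bond changes are the same as well: C6-C7 forms, S9-C2 forms, C6-N3 drops to a double bond, and C7-C2 drops to a single bond. Each drawn product holds a five-membered ring. In that ring C2 stands between C7 and S9.

One thing differs: the group on C2. In `C[C:7](C)=[CH:2]c1ncco1` it is the oxazol-2-yl group, in `C[C:7](C)=[CH:2]C(=O)N(C)C` the dimethylcarbamoyl group. C2 is itself a reacting atom: it gains the new bond to S9, and it is joined to C7, the atom that gains the new bond to C6. The varied group sits directly on an atom that gains a bond, and next to the other alkene carbon that does. What does swapping one group for the other do to the barrier? Does it reach S9-C2, the bond on its own atom? Does it reach C6-C7, at the neighbouring carbon? And does it alter where the step ends?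

Start with the height of the barrier. The level is ωB97M-V/def2-TZVP//B3LYP-D3(BJ)/def2-SVP in the gas phase and the energies are given in electronic energy, unless something else is named; a barrier is counted from the separated molecules. For this pair, from the dimethylcarbamoyl member to the oxazol-2-yl member the barrier in electronic energy above the separated molecules at ωB97M-V/def2-TZVP//B3LYP-D3(BJ)/def2-SVP in the gas phase goes up by 1.2 kcal/mol, from 10.2 kcal/mol to 11.4 kcal/mol.

The next question concerns the structure at the saddle point of each member. Bond orders are Wiberg bond orders in the IAO basis, at B3LYP-D3(BJ)/def2-SVP. Where on the path does each saddle point stand? The transition state is early in both members.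

The bond to look at next is S9-C2, the new bond on the very atom that bears the varied group. How long is it at the saddle point? S9-C2 at the transition state of the oxazol-2-yl member, 2.97 Å, is longer than that bond at the transition state of the dimethylcarbamoyl member, 2.90 Å.

Then comes C6-C7, the new bond at the neighbouring carbon. The optimised structures have, side by side, lengths of 2.15 Å for C6-C7 and 2.97 Å for S9-C2 at the transition state of the oxazol-2-yl member and lengths of 2.14 Å for C6-C7 and 2.90 Å for S9-C2 at the transition state of the dimethylcarbamoyl member. How far has each new bond come in each member? The two members are about the same in the C6-C7 distance, the share of its change in bond order that C6-C7 has made and the share of its change in bond order that S9-C2 has made, all at the transition state.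

Where does each step end? Both products carry the finished ring, with C6-C7 and S9-C2 in place. The reaction energy in electronic energy between the separate, relaxed molecules of the two sides at ωB97M-V/def2-TZVP//B3LYP-D3(BJ)/def2-SVP in the gas phase for the dimethylcarbamoyl member, -49.3 kcal/mol, is lower than that for the oxazol-2-yl member, -48.2 kcal/mol.

The structures above carry energies of their own: the barrier in electronic energy above the separated molecules at B3LYP-D3(BJ)/def2-SVP in the gas phase for the dimethylcarbamoyl member, 4.6 kcal/mol, is lower than that for the oxazol-2-yl member, 5.7 kcal/mol.

Does the S9-C2 distance at the transition state go along with the barrier here?

In this pair the lower barrier in electronic energy above the separated molecules at ωB97M-V/def2-TZVP//B3LYP-D3(BJ)/def2-SVP in the gas phase goes with the shorter S9-C2 distance at the transition state.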